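How far along its path does the saddle point of this step lie, and does the step go with its class?

Let us take it slowly, and look at the groups on the reacting atoms as the reaction is drawn: `COCc1ccc([C:8]#[N+:9][S-:4])cc1.Br[C:5]#[CH:3]>>COCc1ccc(-[c:8]2[n:9][s:4][c:5](Br)[cH:3]2)cc1`. On the left stands the nitrile sulfide `COCc1ccc([C:8]#[N+:9][S-:4])cc1`. Its carbon, C8, carries a benzene ring, and that ring bears a methoxymethyl group in the para position. C8 is joined by a triple bond to N9, which has a formal positive charge. N9 is joined in turn to S4, which has a formal negative charge and carries no further group. The partner is the alkyne `[CH:3]#[C:5]Br`, where a triple bond joins C5 and C3. C5 carries a bromine atom and C3 carries a hydrogen atom, so the two ends of this triple bond differ.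

As drawn, from left to right, this step is a 1,3-dipolar cycloaddition of a nitrile sulfide to an alkyne.

Now follow the atoms. Two bonds form in this step. C8-C3 is a new bond between the carbon of the nitrile sulfide and the hydrogen-bearing end of the alkyne. S4-C5 is a new bond between the sulfur and the bromine-bearing end. Nothing breaks as drawn: C8-N9 and C3-C5 each keep the same two atoms joined, and each goes from a triple bond on the left to a ring bond of reduced order on the right. The bond between N9 and S4 is drawn on both sides.

The product `COCc1ccc(-[c:8]2[cH:3][c:5](Br)[s:4][n:9]2)cc1` is drawn with a five-membered ring joined to a benzene ring. Going round the new ring, you meet C8, N9, S4, C5 and C3, and then C8 again. Each group stays where it began: the benzene ring with its methoxymethyl group on C8, the bromine on C5, now next to S4, and the hydrogen on C3, now between C5 and C8.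

Your question concerns one point on this path. How far have C8-C3 and S4-C5 come at the saddle point, and where does that place this step among its like?

Counted from the complex of the two partners, the energies are electronic, at B3LYP-D3(BJ)/def2-SVP in the gas phase; how far a bond has come is measured by the share made of its change in Wiberg bond order from end to end of the path. 13.8 kcal/mol up to the saddle point, -78.2 kcal/mol from end to end of the path. The saddle point in numbers: C8-C3 2.33 Å (bond order 0.22) and S4-C5 2.75 Å (bond order 0.21). There the two forming bonds have come 18% of their way on the mean; in its class, 205 steps computed alike, the median is 18% and eight of ten lie between 16% and 20%: this step lies inside that span. These steps split at their median reaction energy, -75.4 kcal/mol: the more downhill half has its saddle points at a median of 17%, the other half at 19%: in this class the bonds have come less far at the saddle points of the more downhill steps; this step is of the more downhill half. Its class beside two others computed alike, in the order of their median reaction energies; each gives that median and the median of how far the bonds have come at the saddle points: this step's own class, 205 steps: -75.4 kcal/mol, 18%; 142 steps of the kind a loss of carbon dioxide from a beta-lactone ([2+2] cycloreversion to an alkene): -14.7 kcal/mol, 59%; 34 steps of the kind a Nazarov cyclisation: -2.8 kcal/mol, 45%. Within 2 points of the median of this step's class: there lie eight of ten or more of its steps, and so much a next step of the class has to allow for; less far the more downhill that next step is.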